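`CC[N+:2](=[CH2:1])[O-:4].CCOC[C:6]#[CH:8]>>CCOC[C:6]1=[CH:8][CH2:1][N:2](CC)[O:4]1`

`CC[N+:2](=[CH2:1])[O-:4].COCC[C:6]#[CH:8]>>CC[N:2]1[CH2:1][CH:8]=[C:6](CCOC)[O:4]1`

Read from left to right, both reactions drawn here are of one class: each is a 1,3-dipolar cycloaddition of a nitrone to an alkyne.

The single change between the two structures lies in the side chain of the alkyne: the ethoxy member carries an ethoxy group on the methylene bonded to C6, and the methoxymethyl member carries a methoxymethyl group on that same methylene. The nitrone is the same molecule in both: a methylene carbon C1 doubly bonded to N2, which bears an ethyl group and the oxygen O4, with a formal positive charge on N2 and a formal negative charge on O4. The alkyne in each member is terminal: C8 bears a hydrogen, and C6 bears the side chain. Two bonds form in both members: C1-C8 joins the methylene carbon of the nitrone to the terminal alkyne carbon, and O4-C6 joins the nitrone oxygen to the substituted alkyne carbon. No bond breaks. C1-N2 drops to a single bond, and C8-C6, a triple bond in the alkyne, stands as a double bond in the product. The changed group lies further off from the reacting atoms: one methylene carbon separates it from C6, which gains a bond. Each product is a neutral five-membered ring of O4, N2, C1, C8 and C6, with the ethyl group on N2 and the side chain on C6.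

The zero of both barriers is the separated molecules; two barriers that lie 1.0 kcal/mol or less apart count as too close to call; every barrier below is an electronic energy in the gas phase; both levels use one set of geometries, optimised at B3LYP-D3(BJ)/def2-SVP.

At B3LYP-D3(BJ)/def2-SVP, the ethoxy member has a barrier of 7.0 kcal/mol and the methoxymethyl member one of 8.9 kcal/mol: the two lie 1.9 kcal/mol apart, and the ethoxy member has the lower barrier.

The ethoxy member comes to a barrier of 12.5 kcal/mol at ωB97M-V/def2-TZVP, the methoxymethyl member to one of 14.0 kcal/mol; the ethoxy member's is the lower by 1.5 kcal/mol.

The barriers move by +5.5 kcal/mol for the ethoxy member and by +5.1 kcal/mol for the methoxymethyl member between B3LYP-D3(BJ)/def2-SVP and ωB97M-V/def2-TZVP: the gap (the methoxymethyl member's barrier less the ethoxy member's) goes from +1.9 kcal/mol to +1.5 kcal/mol and so moves by 0.4 kcal/mol.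

Taking the counted pairs of the class together, 258 pairs of 264 reactions, a single barrier moves by a median of 4.9 kcal/mol, the gap of a pair by a median of 0.5 kcal/mol, signs left aside; eight of ten gaps stay within 1.0 kcal/mol; of the 180 pairs whose gap is called at B3LYP-D3(BJ)/def2-SVP, the order at ωB97M-V/def2-TZVP is the same in 148, the reverse in 1 and too close to call in 31; the count takes in this pair too.

As for a further pair of this class, carry the gap over from B3LYP-D3(BJ)/def2-SVP to ωB97M-V/def2-TZVP unchanged and allow 1.0 kcal/mol, which covers eight cases of ten; against a gap's 0.5 kcal/mol, a barrier's own median move is 4.9 kcal/mol: twice as much or more; these numbers leave aside how near either level comes to the truth.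

This pair's gap moves by 0.4 kcal/mol, within the allowance of 1.0 kcal/mol; and the order stands: the lower barrier is the ethoxy member's at B3LYP-D3(BJ)/def2-SVP and at ωB97M-V/def2-TZVP.

How often such an estimate holds was counted on some computed cases of the class; for further cases it may hold less often.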